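The forecaster could see the drawn molecules, the bonds that change, the level of theory and the medium; it could see no number from the calculation. The step on the page is `CC(C)/[CH:8]=[S+:4]/[O-:7].O=C(C(F)(F)F)[CH:6]=[CH2:9]>>CC(C)[C@@H:8]1[S:4][O:7][CH2:9][C@@H:6]1C(=O)C(F)(F)F`. The step drawn here, read from left to right, is a 1,3-dipolar cycloaddition of a sulfine (a thiocarbonyl oxide) to an alkene. Partner A is `CC(C)/[CH:8]=[S+:4]/[O-:7]`, which bears S4, O7 and C8, and partner B is `[CH2:9]=[CH:6]C(=O)C(F)(F)F`, which bears C6 and C9.

Start with the drawing. In partner A the isopropyl group stands on C8, C8 is double-bonded to S4, and S4 carries O7. As drawn, S4 has the formal positive charge and O7 the formal negative one. In partner B, C6 carries the trifluoroacetyl group and C9 is the methylene end of the alkene. Two bonds form, C8-C6 and O7-C9, and they close a five-membered ring made of C8, S4, O7, C9 and C6. C8-S4 and C6-C9 each drop to a single bond. The ketone carbonyl stays attached to C6 on both sides of the equation.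

From these drawings the forecaster reasoned that the trifluoroacetyl group would drain density from the alkene. The forecaster then mistook C6 for the carbon best placed to take nucleophilic attack, which in this enone is the β carbon, C9. The forecaster judged C8 to be the more nucleophilic end of partner A, probably wrongly, since in a sulfine that is usually the oxygen; on these premises C8-C6 should be the bond that runs ahead at the saddle point. The isopropyl and trifluoroacetyl groups should get in the way at that bond, and that should keep it from getting very short. On the same view of partner A, the forecaster argued that O7 would be a weak nucleophile, so O7-C9 should trail and stay long. The forecaster expected the trifluoroacetyl group to lower the barrier, while the isopropyl group and the uneven geometry should hold it up. Bond formation should be only partly advanced at the saddle point, so the forecaster concluded that the transition state would be early.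

A chemist planning this addition wants three things from the calculation: how long the new bonds are at the transition state, how far they have come, and how high the climb is. The reacting atoms form a ring of five atoms there, in an endo arrangement, with the ketone carbonyl s-cis to the C6-C9 double bond.

The optimised structure has C8-C6 measuring 2.65 Å at the transition state. The forecast of 2.25 Å for C8-C6 is 0.40 Å shorter than the calculated value. The oxygen side of the ring shows O7-C9 measuring 1.80 Å. The forecast of 2.75 Å for O7-C9 is 0.95 Å longer than the calculated value. For scale, take C8-C6 measuring 1.56 Å at the product end of the path and O7-C9 measuring 1.41 Å.

Bond orders are the next gauge. By bond order is meant the Wiberg bond order in the IAO basis, by charge the IAO charge, at B3LYP-D3(BJ)/def2-SVP. The bond order of C8-C6 at the transition state, 0.19, is smaller than that of O7-C9, 0.54. As a share of the whole change, C8-C6 stands at 19% of its change in bond order at the transition state, and O7-C9 stands at 53% of its change in bond order. On average the two forming bonds stand at 36% of their change in bond order. The blind forecast that the transition state would be early holds: the transition state is early.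

Three bonds of the starting molecules come into it as well, with a C8-S4 bond order of 1.47 at the transition state, a C6-C9 bond order of 1.33 and an S4-O7 bond order of 1.07. O7-C9 is further along than C8-C6 at the transition state. The blind forecast that C8-C6 would run ahead does not hold. The sequence of events has its answer too: along the path the bonds change in one stage, and along the path O7-C9 changes before C8-C6. The step also carries a synchronicity of 0.53 at the transition state.

Two more readings concern the partners. On the orbital side, the gap from the HOMO of partner B to the LUMO of partner A at B3LYP-D3(BJ)/def2-SVP, 6.0 eV, is larger than the gap from the HOMO of partner A to the LUMO of partner B at B3LYP-D3(BJ)/def2-SVP, 4.0 eV. For the flow of charge, partner A has given up 0.17 e of charge at the transition state, and partner B has taken up 0.17 e of charge at the transition state.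

That leaves the energy. Energies are given in electronic energy with zero-point energy at ωB97M-V/def2-TZVP//B3LYP-D3(BJ)/def2-SVP in the gas phase, unless something else is named, and a barrier is counted from the separated molecules. Across the whole step there is a reaction energy in electronic energy with zero-point energy between the separate, relaxed molecules of the two sides at ωB97M-V/def2-TZVP//B3LYP-D3(BJ)/def2-SVP in the gas phase that comes to -26.6 kcal/mol. For the climb itself, the calculation gives a barrier of 11.4 kcal/mol in electronic energy with zero-point energy above the separated molecules at ωB97M-V/def2-TZVP//B3LYP-D3(BJ)/def2-SVP in the gas phase. The blind forecast of 12.5 kcal/mol for the barrier in electronic energy with zero-point energy above the separated molecules at ωB97M-V/def2-TZVP//B3LYP-D3(BJ)/def2-SVP in the gas phase lies 1.1 kcal/mol over the calculated value and counts as a hit.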